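`FC(F)(F)Oc1ccc[c:8]([N:5]=[N+:9]=[N-:1])[n:6]1>>FC(F)(F)Oc1ccc[c:8]2[n:5][n:9][n:1][n:6]12`

`c1cc(-c2ccoc2)[n:6][c:8]([N:5]=[N+:9]=[N-:1])c1>>c1cc(-c2ccoc2)[n:6]2[n:1][n:9][n:5][c:8]2c1`

One class holds both reactions shown: taken from left to right as drawn, either one is an azide-tetrazole ring closure.

The single change between the two structures is one group on the six-membered ring: the trifluoromethoxy member carries a trifluoromethoxy group where the 3-furyl member carries a 3-furyl group. On the left-hand side of each reaction stands a pyridine ring with the ring nitrogen N6 and, on the neighbouring ring carbon C8, an open azide chain of three nitrogens, N5, N9 and N1, attached through N5. N9 bears a positive formal charge and N1 a negative one. On the right-hand side stands one neutral bicyclic molecule, in which a five-membered ring of C8, N5, N9, N1 and N6 shares the atoms C8 and N6 with the six-membered ring. The new bond is N6-N1, which closes that five-membered ring. No bond between two atoms is gone. C8-N5 gains double-bond character. In both members, and on both sides of each reaction, the changed group is bonded to the other ring carbon attached to N6. The group therefore stands next to N6, one of the atoms whose bonds change.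

The four reaction energies are electronic energies, computed at B3LYP-D3(BJ)/def2-SVP; a reaction energy is, for both members, the difference between the reactant and the product, each at its lowest located minimum, left-hand side subtracted from right-hand side; structures are not part of the comparison: reactants and products are the gas-phase ones in both media; reaction energies are ranked with their signs, the more negative being the lower, and not ranked at 1.0 kcal/mol or less apart.

Taken in the gas phase, the reaction energy is 11.4 kcal/mol in the trifluoromethoxy member's case and 0.0 kcal/mol in the 3-furyl member's; the difference comes to 11.4 kcal/mol, and the lower value belongs to the 3-furyl member.

In a conductor-like polarizable continuum model of acetonitrile the trifluoromethoxy member shows a reaction energy of 5.6 kcal/mol, the 3-furyl member one of -4.6 kcal/mol; the two differ by 10.2 kcal/mol, with the 3-furyl member the lower.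

Run the 3-furyl member's reaction forwards and the trifluoromethoxy member's backwards, on paper: the energy of that exchange is the 3-furyl member's reaction energy less the trifluoromethoxy member's.

As the medium changes, the trifluoromethoxy member's reaction energy shifts by -5.8 kcal/mol, the 3-furyl member's by -4.6 kcal/mol; the difference between the two changes by 1.2 kcal/mol, from -11.4 kcal/mol to -10.2 kcal/mol.

For this class the count runs over 217 pairs, which draw on 176 reactions: a reaction energy shifts by 5.8 kcal/mol in the median, a difference by 0.4 kcal/mol (sizes only); eight in ten differences change by 0.7 kcal/mol at most; of 57 pairs with a lower member in the gas phase, that member is still the lower in the conductor-like model of acetonitrile in 43, the other one in none, and the call is too close in 14; this pair is part of that count.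

In the case of one more pair from this class, take the difference in the conductor-like model of acetonitrile to be its value in the gas phase: within 0.7 kcal/mol of that value eight times out of ten; in 43 of the 57 ranked pairs the lower member stays the same; one reaction energy alone shifts by 5.8 kcal/mol in the median, at least double the 0.4 kcal/mol of a difference; what is measured is the change of medium, not the error of the continuum model.

For this pair the rule is off by 1.2 kcal/mol, a miss outside the 0.7 kcal/mol that covers eight pairs in ten; the ranking is the same both times: the 3-furyl member lies lower in the gas phase and in the conductor-like model of acetonitrile.

How often such an estimate holds was counted on some computed cases of the class; for further cases it may hold less often.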